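This discussion concerns one pair of reactions and one structural change. The first reaction is drawn as `C[N:1](C)C.Fc1ccc([CH2:4][Br:9])cc1>>C[N+:1](C)(C)[CH2:4]c1ccc(F)cc1.[Br-:9]`, the second as `C[N:1](C)C.C#C[CH2:4][Br:9]>>C#C[CH2:4][N+:1](C)(C)C.[Br-:9]`. In each, the nitrogen N1 of `C[N:1](C)C` carries three methyl groups, and C4 is a methylene carbon bearing the bromine Br9. The bond N1-C4 forms and the bond C4-Br9 breaks, giving a quaternary ammonium cation beside a bromide ion. The nucleophile, the leaving atom and the two bonds that change are identical across the pair.

The group that varies stands directly on C4, the atom at which both of those bonds meet. In the 4-fluorobenzyl member, `Fc1ccc([CH2:4][Br:9])cc1`, C4 is joined to a ring carbon of a benzene ring. The fluorine stands para to that attachment, on the ring carbon opposite it. In the propargyl member, `C#C[CH2:4][Br:9]`, C4 is joined to a carbon of a terminal alkyne.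

From the structures one would expect both groups to help, since each is unsaturated and could overlap with the forming and breaking bonds at C4. The forecaster reasoned that the ring would act as a large, polarizable system, with the fluorine leaving it close to a plain phenyl ring. It thought the alkyne a smaller system that would delocalize charge less and would pull electrons inductively at C4. The forecaster concluded that the ring should give the stronger stabilization of the transition state, and that the 4-fluorobenzyl member should have the lower barrier. It also guessed a figure for the gap between the two barriers.

Unless something else is named, an energy here is an electronic energy at ωB97M-V/def2-TZVP on geometries from B3LYP-D3(BJ)/ma-def2-SVP (with p functions on hydrogen) in a conductor-like polarizable continuum model of acetonitrile, and a barrier is counted from the separated molecules; the geometries were optimised in that medium too. On the order of the two members, the blind forecast that the 4-fluorobenzyl member would have the lower barrier holds: the barrier in electronic energy above the separated molecules at ωB97M-V/def2-TZVP//B3LYP-D3(BJ)/ma-def2-SVP (with p functions on hydrogen) in a conductor-like polarizable continuum model of acetonitrile for the propargyl member, 9.2 kcal/mol, is higher than that for the 4-fluorobenzyl member, 6.3 kcal/mol. The blind forecast of 2.0 kcal/mol for the gap by which the 4-fluorobenzyl member would lie below the other, both barriers taken in electronic energy above the separated molecules at ωB97M-V/def2-TZVP//B3LYP-D3(BJ)/ma-def2-SVP (with p functions on hydrogen) in a conductor-like polarizable continuum model of acetonitrile, came out 0.9 kcal/mol too small, which counts as a hit. Read across the pair, the barrier in electronic energy above the separated molecules at ωB97M-V/def2-TZVP//B3LYP-D3(BJ)/ma-def2-SVP (with p functions on hydrogen) in a conductor-like polarizable continuum model of acetonitrile of the 4-fluorobenzyl member lies 2.9 kcal/mol below that of the propargyl member.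

What do the two transition states look like? The bond orders are of Wiberg's kind, in the IAO basis, at B3LYP-D3(BJ)/ma-def2-SVP (with p functions on hydrogen). The transition state is early in both members. Taking the forming bond N1-C4, then the breaking bond C4-Br9, the two members are about the same in the mean share of their change in bond order that the two forming and breaking bonds have made, the share of its change in bond order that N1-C4 has made and the share of its change in bond order that C4-Br9 has made, all at the transition state.

How evenly do the two bonds change in each member? The synchronicity at the transition state of the propargyl member, 0.73, is larger than that at the transition state of the 4-fluorobenzyl member, 0.64.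

Each step ends at its ammonium cation and the bromide ion, and the reaction energy in electronic energy between the separate, relaxed molecules of the two sides at ωB97M-V/def2-TZVP//B3LYP-D3(BJ)/ma-def2-SVP (with p functions on hydrogen) in a conductor-like polarizable continuum model of acetonitrile for the propargyl member, -25.6 kcal/mol, and that for the 4-fluorobenzyl member, -25.7 kcal/mol, are about the same. A second pair of barriers closes the comparison: the barrier in electronic energy above the separated molecules at B3LYP-D3(BJ)/ma-def2-SVP (with p functions on hydrogen) in a conductor-like polarizable continuum model of acetonitrile for the propargyl member, 1.8 kcal/mol, is higher than that for the 4-fluorobenzyl member, -0.6 kcal/mol.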